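Here is today's problem: `C[C:1](=O)[CH2:9][CH2:2][O:5]O>>[CH2:2]=[CH2:9].C[C:1](=O)[O:5]O`. Find the height of the barrier above the reactant and the lengths of the three forming and breaking bonds at the transition state, in the following convention. The saddle point and the energies are the RGD1 data set's: electronic energies at B3LYP-D3/TZVP in the gas phase, each side as the set optimised it, each molecule on its own. The set assigned the saddle point to this reaction with a trained classifier and reports no path followed from it at a DFT level. Bond orders (Wiberg, IAO basis) and IAO charges are ours, at B3LYP-D3(BJ)/def2-SVP on the set's geometries.

Begin with the drawn structures. In the reactant `C[C:1](=O)[CH2:9][CH2:2][O:5]O` the acetyl carbon C1 is bonded to the methylene C9, C9 to the methylene C2, and C2 to O5, the inner oxygen of the hydroperoxide group. In the products, `[CH2:2]=[CH2:9]` holds C2 and C9 alone, and `C[C:1](=O)[O:5]O` has C1 bonded to O5. Which bonds change, then? C1-O5 forms, C9-C1 breaks, C2-O5 breaks, and C2-C9 rises to a double bond. What shape does that give you? The reacting atoms C1, C9, C2 and O5 form a ring of four atoms at the transition state.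

How long are the three bonds in that ring? The optimised saddle point has lengths of 1.68 Å for C1-O5 and 1.93 Å for C9-C1 and 2.01 Å for C2-O5 at the transition state. Which of the two breaking bonds has come further? On this pair, at the transition state, C2-O5 is further along than C9-C1, because the bond order of C2-O5 at the transition state, 0.32, is smaller than that of C9-C1, 0.47. And where does the saddle point lie between the two sides? In the calculation the three forming and breaking bonds have made 57% of their change in bond order on average at the transition state, and the saddle point is central.

How high is the climb? The calculation finds a barrier above the reactant that comes to 58.0 kcal/mol. How do the two sides compare? You get an 8.5 kcal/mol reaction energy. For the way back there is a 49.5 kcal/mol reverse barrier above the separate products.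

The answer: a barrier of 58.0 kcal/mol above the reactant at B3LYP-D3/TZVP; C1-O5 at 1.68 Å and C9-C1 at 1.93 Å and C2-O5 at 2.01 Å at the transition state.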